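How high is the barrier for the motion of this molecule? The drawing is `NCCC[N:1]([C:2]([N:6]1[CH2:3]C(c2cc(F)ccc2F)=C[C@H:4]1[c:7]1ccccc1)=[O:8])[CH3:5]`, and the moving part is C2-N6, which joins the carbonyl carbon to the ring nitrogen. The motion is a rotation about the carbon-nitrogen bond in a urea. N1 carries a methyl group and an aminopropyl chain, C4 of the unsaturated ring carries a phenyl group through C4-C7, and a difluorophenyl group sits on the ring carbon bonded to C3. Structures and energies were produced by OrbMol v2 (a neural network potential).

The forecaster began from the partial double bond between C2 and N6, which N6 sustained by donating its lone pair into the carbonyl. That donation was shared with N1, and the substituents crowding the urea twisted the form it leaves, so the barrier was placed below that of an amide, although the small ring angle at N6 kept conjugation good enough to stop it from being very low. The form it reaches was placed above the form it leaves, since the branched C4 with its phenyl group moved from beside the small O8 to face the crowded N1 with its methyl and aminopropyl groups. The flexible amine chain was thought able to soften that gap by reaching O8 in either form. At the transition state, the forecaster pictured the lone pair of N6 perpendicular to the carbonyl system and N6 pyramidalised, with the axis stretching to a near-single bond while N1 donated more strongly.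

Gas-phase electronic energy is meant, counted from the starting minimum. The path crosses a 6.0 kcal/mol barrier. The path began from a single initial conformer. The guess for the barrier, 12.0 kcal/mol, proved 6.0 kcal/mol too high. Counted from the start, the final form is 2.5 kcal/mol higher. For end minus start the guess was 1.5 kcal/mol, 1.0 kcal/mol too low. The profile closes with 3.5 kcal/mol for the reverse step. The potential was trained to match ωB97M-V in def2-TZVPD.

The geometry along the path completes the account. The side of O8 is held by C4 in the form it leaves and by C3 in the form it reaches. At the saddle point C2-N6 measures 1.43 Å; it is 1.38 Å in the form it leaves and 1.39 Å in the form it reaches. For the axis at the transition state the forecast stood at 1.44 Å, 0.01 Å too long. The angle sum at N6 goes from 351° in the form it leaves to about 335° in the transition structure and to 347° in the form it reaches. C2-O8 keeps the value 1.22 Å from start to end. The dihedral angle O8-C2-N6-C3 reads 39° at the transition state, against about 135° in the form it leaves and about -5° in the form it reaches. In the form it leaves the torsion angle O8-C2-N6-C4 is about -10°, at the saddle point -85°, in the form it reaches about -145°. At the saddle point C4 and C3 straddle the carbonyl plane and lean toward O8. In the form it leaves the tilt about N1-C2, counted from flat, is about 5°, at the saddle point about 0°, in the form it reaches about 5°. C4-C7 turns as well on the way. Only one of the two ways over the top was calculated.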